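On the drawing, `Cl[C:4]1=[CH:9]C[CH:7]=[CH:6]1.C1COC([CH:8]=[O:3])O1>>Cl[C:4]1=[CH:6][C@H:7]2C[C@@H:9]1[O:3][C@@H:8]2C1OCCO1`, the chlorine sits on C4 of the five-membered ring, directly beside C9, one end of the ring's two double bonds. The other end, C7, carries a hydrogen, and so does its neighbour C6. A methylene links C7 and C9. On the other partner, the aldehyde carbon C8 bears O3 and a ring carbon that stands between two ring oxygens.

Two bonds form, C7-C8 and C9-O3. C8-O3 drops to a single bond, C7-C6 and C4-C9 drop to single bonds, and C6-C4 rises to a double bond.

As drawn, from left to right, this step is a hetero-Diels-Alder reaction of a diene with a heterodienophile.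

I want a number for this step, and any such number belongs to a level. The saddle point and the minima on both sides were optimised at B3LYP-D3(BJ)/def2-SVP, and each other level is a single point on those geometries. At that saddle point, which is exo, the reacting atoms form a ring of six atoms. How high is the barrier, and how far does the figure differ from level to level?

The setting, unless another is named: electronic energy, B3LYP-D3(BJ)/def2-SVP, the gas phase, with a barrier measured from the separated molecules. In the calculation the saddle point has a barrier of 11.4 kcal/mol above the separated molecules, in electronic energy at B3LYP-D3(BJ)/def2-SVP in the gas phase. Take away the dispersion term and, on those same geometries, the figure is a barrier of 19.3 kcal/mol above the separated molecules, in electronic energy at B3LYP/def2-SVP//B3LYP-D3(BJ)/def2-SVP in the gas phase. Change the basis set as well and the figure is a barrier of 18.7 kcal/mol above the separated molecules, in electronic energy at B3LYP/6-31G(d)//B3LYP-D3(BJ)/def2-SVP in the gas phase. Another level, on the basis set of the geometry, has a barrier of 14.4 kcal/mol above the separated molecules, in electronic energy at ωB97X-D/def2-SVP//B3LYP-D3(BJ)/def2-SVP in the gas phase. Last of all comes a barrier of 17.6 kcal/mol above the separated molecules, in electronic energy at M06-2X/def2-TZVP//B3LYP-D3(BJ)/def2-SVP in the gas phase.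

What about the energy between the two sides of the step? The geometry's own level has a reaction energy that comes to -16.0 kcal/mol between the separate, relaxed molecules of the two sides, in electronic energy at B3LYP-D3(BJ)/def2-SVP in the gas phase. Taking away the dispersion term gives a reaction energy that comes to -8.2 kcal/mol between the separate, relaxed molecules of the two sides, in electronic energy at B3LYP/def2-SVP//B3LYP-D3(BJ)/def2-SVP in the gas phase, and changing the basis set as well gives a reaction energy that comes to -8.5 kcal/mol between the separate, relaxed molecules of the two sides, in electronic energy at B3LYP/6-31G(d)//B3LYP-D3(BJ)/def2-SVP in the gas phase. The remaining two levels give a reaction energy that comes to -20.7 kcal/mol between the separate, relaxed molecules of the two sides, in electronic energy at ωB97X-D/def2-SVP//B3LYP-D3(BJ)/def2-SVP in the gas phase and a reaction energy that comes to -15.8 kcal/mol between the separate, relaxed molecules of the two sides, in electronic energy at M06-2X/def2-TZVP//B3LYP-D3(BJ)/def2-SVP in the gas phase.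

How far does each barrier stand from the one at the geometry's own level? Start with the dispersion term: at B3LYP-D3(BJ)/def2-SVP, in electronic energy, the D3(BJ) dispersion term lowers the barrier, counted from the separated molecules, by 7.9 kcal/mol. Then the level with the other basis set: set against B3LYP-D3(BJ)/def2-SVP, B3LYP/6-31G(d)//B3LYP-D3(BJ)/def2-SVP raises the barrier, counted from the separated molecules, by 7.3 kcal/mol (this shift includes the effect of dropping the dispersion correction); both barriers are in electronic energy in the gas phase. The next level in the same order gives this: set against B3LYP-D3(BJ)/def2-SVP, ωB97X-D/def2-SVP//B3LYP-D3(BJ)/def2-SVP raises the barrier, counted from the separated molecules, by 3.0 kcal/mol; both barriers are in electronic energy in the gas phase. And for the last of them, set against B3LYP-D3(BJ)/def2-SVP, M06-2X/def2-TZVP//B3LYP-D3(BJ)/def2-SVP raises the barrier, counted from the separated molecules, by 6.2 kcal/mol; both barriers are in electronic energy in the gas phase.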